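`CC(=O)OCC[C:2](C)([CH3:4])[S@@:1](C)=[O:6]`

The carbon C2 of `CC(=O)OCC[C:2](C)([CH3:4])[S@@:1](C)=[O:6]` carries four groups: the sulfoxide sulfur S1, the methyl carbon C4, a second methyl group and a two-carbon chain that ends in the ester group. S1 bears O6 and a further methyl group, and C4 holds H4. The reaction as drawn is `CC(=O)OCC[C:2](C)([CH3:4])[S@@:1](C)=[O:6]>>CC(=O)OCC[C:2](C)=[CH2:4].C[S:1][OH:6]`. The step drawn here, read from left to right, is a sulfoxide syn elimination. The H4-O6 bond forms, the H4-C4 and C2-S1 bonds break, C4-C2 rises to a double bond, and S1-O6 drops to a single bond.

The forecaster expected the tertiary center at C2 to lower the barrier. It reasoned that the bond from C2 to S1 would be relatively weak. It thought the remote ester group should act only as a spectator. For the energy of the step, the forecaster reasoned that the loss of C2-S1 and H4-C4 would be paid for by the H4-O6 bond and the new pi bond. The sulfur product was expected to be a high-energy species, and the step should cost energy overall.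

The level is ωB97M-V/def2-TZVP//B3LYP-D3(BJ)/def2-SVP in the gas phase, the energies are given in electronic energy and a barrier is counted from the reactant at its lowest located minimum, unless something else is named. The saddle point of this step carries a barrier that comes to 34.7 kcal/mol above the reactant at its lowest located minimum, in electronic energy at ωB97M-V/def2-TZVP//B3LYP-D3(BJ)/def2-SVP in the gas phase. The blind forecast of 26.0 kcal/mol for the barrier in electronic energy above the reactant at its lowest located minimum at ωB97M-V/def2-TZVP//B3LYP-D3(BJ)/def2-SVP in the gas phase proved 8.7 kcal/mol too low.

One saddle point carries several barriers, one for each kind of energy. Zero-point energy is the next term, and the calculation places a barrier that comes to 30.8 kcal/mol above the reactant at its lowest located minimum, in electronic energy with zero-point energy at ωB97M-V/def2-TZVP//B3LYP-D3(BJ)/def2-SVP in the gas phase. Enthalpy comes after it, with a barrier that comes to 30.7 kcal/mol above the reactant at its lowest located minimum, in enthalpy at ωB97M-V/def2-TZVP//B3LYP-D3(BJ)/def2-SVP in the gas phase. The harmonic treatment of free energy brings a barrier that comes to 30.8 kcal/mol above the reactant at its lowest located minimum, in free energy (harmonic, 1 atm) at ωB97M-V/def2-TZVP//B3LYP-D3(BJ)/def2-SVP in the gas phase. The treatment of the low modes after Grimme gives a barrier that comes to 30.7 kcal/mol above the reactant at its lowest located minimum, in free energy (low modes after Grimme, 1 atm) at ωB97M-V/def2-TZVP//B3LYP-D3(BJ)/def2-SVP in the gas phase.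

A standard state names the reference concentration or pressure at which each species is counted in a free energy, and for a dissolved species that reference is a concentration. On the molar standard state, the harmonic treatment yields a barrier that comes to 30.8 kcal/mol above the reactant at its lowest located minimum, in free energy (harmonic, 1 M) at ωB97M-V/def2-TZVP//B3LYP-D3(BJ)/def2-SVP in the gas phase. The low-mode treatment on that state leaves a barrier that comes to 30.7 kcal/mol above the reactant at its lowest located minimum, in free energy (low modes after Grimme, 1 M) at ωB97M-V/def2-TZVP//B3LYP-D3(BJ)/def2-SVP in the gas phase.

What remains is where the step leads. The path has a 10.0 kcal/mol reaction energy between the minima at the two ends of the path, in electronic energy at ωB97M-V/def2-TZVP//B3LYP-D3(BJ)/def2-SVP in the gas phase. It also shows a 2.1 kcal/mol reaction energy between the minima at the two ends of the path, in electronic energy at B3LYP-D3(BJ)/def2-SVP in the gas phase. The calculation finds an 18.2 kcal/mol reaction energy between the separate, relaxed molecules of the two sides, in electronic energy at ωB97M-V/def2-TZVP//B3LYP-D3(BJ)/def2-SVP in the gas phase. The blind forecast of 9.0 kcal/mol for the reaction energy in electronic energy between the separate, relaxed molecules of the two sides at ωB97M-V/def2-TZVP//B3LYP-D3(BJ)/def2-SVP in the gas phase proved 9.2 kcal/mol too low.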